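The bonds to make and to break can be read from the atom labels on this scheme: `O=c1o[cH:1][c:7](-c2ccccc2)[cH:9][cH:3]1.OC[C:8]#[CH:5]>>O=C1O[C@@H:1]2[C:7](c3ccccc3)=[CH:9][C@H:3]1[C:8](CO)=[CH:5]2`. The step drawn here, read from left to right, is a Diels-Alder reaction of a 2-pyrone with an alkyne.

Two bonds have to be made, C3-C8 and C1-C5. Nothing has to be broken outright; the other four changes are changes of bond order. The pyrone is a six-membered lactone ring, and going round it from the carbonyl carbon you meet the ring oxygen, C1, C7, C9 and C3, with C3 tied back to the carbonyl carbon. C1 stands next to the ring oxygen and carries a hydrogen. C7 carries the phenyl group, C9 carries a hydrogen, and C3 carries a hydrogen too. As drawn, the double bonds of that ring are C1 to C7 and C9 to C3. The alkyne is a short chain: C5 is the terminal carbon and carries a hydrogen, and C8 is the inner alkyne carbon and carries the hydroxymethyl group.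

C3, next to the carbonyl carbon, meets C8, the alkyne carbon with the substituent. C1, next to the ring oxygen, meets C5, the terminal carbon. In the pyrone, C7-C1 drops to a single bond, C3-C9 drops to a single bond, and C9-C7 rises to a double bond. In the alkyne, the triple bond C8-C5 drops to a double bond.

New in the product is a six-carbon ring of C1, C7, C9, C3, C8 and C5, with the lactone link of ring oxygen and carbonyl carbon joining C1 to C3 as a bridge. C1 now bears C5 as its new neighbour, and C3 bears C8. The phenyl group stands on one alkene, at C7, and the hydroxymethyl group stands on the other, at C8.

Both barriers count from the separated molecules, at B3LYP-D3(BJ)/def2-SVP, with geometries and harmonic frequencies of that level, as ideal gases at 298.15 K and 1 atm each; in this class two molecules meet at the saddle point. The Gibbs free energy of activation is the electronic barrier plus the changes in zero-point energy and thermal enthalpy, plus the entropy term, which is minus the temperature times the change in entropy. The barrier goes from 15.3 kcal/mol in electronic energy to 28.9 kcal/mol in free energy: by +13.6 kcal/mol. Two molecules become one unit at the saddle point, so free motion turns into vibration: the entropy term alone comes to +13.2 kcal/mol. Over 157 counted reactions of the class: a median of +13.5 kcal/mol, +12.4 kcal/mol to +14.8 kcal/mol for four in five; here it lies inside that range. A margin of 1.3 kcal/mol around the electronic barrier plus 13.5 kcal/mol took in at least four in five of these reactions: keep it for a further reaction. This reaction's own sum, 28.8 kcal/mol, misses the computed 28.9 kcal/mol by 0.1 kcal/mol: inside the margin.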